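In the alkyne `Clc1cccc([C:9]#[CH:1])c1`, C9 carries the benzene ring, and that ring has a chlorine in the meta position to the alkyne. C1, at the open end of the triple bond, carries one hydrogen. In the other molecule, `Cl[B:3](Cl)[Cl:4]`, B3 carries three chlorines, and Cl4 is one of them. The reaction as drawn is `Clc1cccc([C:9]#[CH:1])c1.Cl[B:3](Cl)[Cl:4]>>Clc1cccc(/[C:9](=[CH:1]/[Cl:4])[B:3](Cl)Cl)c1`.

Reading across the arrow, two bonds form, C9-B3 and C1-Cl4, and one breaks, B3-Cl4. C9 ends up with the ring and the boron, C1 with its hydrogen and Cl4, and B3 keeps two chlorines. C9-C1 is a triple bond on one side of the arrow and a double bond on the other. The step drawn here, read from left to right, is a haloboration of an alkyne, boron and the halogen adding to one side over four centres.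

The saddle point and the minima on both sides were optimised at B3LYP-D3(BJ)/def2-SVP. Every other level in this account is a single point on those structures. Two questions are open. How high is the saddle point at the level of its own geometry, and what number does each of the other levels attach to it?

Here the level is B3LYP-D3(BJ)/def2-SVP in the gas phase, energies are told in electronic energy and a barrier is measured from the separated molecules, save where something else is named. The step has a barrier of 16.2 kcal/mol above the separated molecules, in electronic energy at B3LYP-D3(BJ)/def2-SVP in the gas phase. For the two sides of the arrow, the calculation finds a -18.2 kcal/mol reaction energy between the separate, relaxed molecules of the two sides, in electronic energy at B3LYP-D3(BJ)/def2-SVP in the gas phase.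

The next single point keeps the same structures. What does the saddle point come to there? The step now has a barrier of 21.1 kcal/mol above the separated molecules, in electronic energy at M06-2X/6-311+G(d,p)//B3LYP-D3(BJ)/def2-SVP in the gas phase. The two sides of the arrow are separated by a -14.3 kcal/mol reaction energy between the separate, relaxed molecules of the two sides, in electronic energy at M06-2X/6-311+G(d,p)//B3LYP-D3(BJ)/def2-SVP in the gas phase. How large is the shift against the level of the geometry? In electronic energy in the gas phase, the change from B3LYP-D3(BJ)/def2-SVP to M06-2X/6-311+G(d,p)//B3LYP-D3(BJ)/def2-SVP raises the barrier, counted from the separated molecules, by 4.9 kcal/mol.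

One single point remains, and the structures stay as they were. What stands for the saddle point now? This last single point yields a barrier of 22.7 kcal/mol above the separated molecules, in electronic energy at M06-2X/def2-TZVP//B3LYP-D3(BJ)/def2-SVP in the gas phase. For the reaction as a whole it yields a -13.6 kcal/mol reaction energy between the separate, relaxed molecules of the two sides, in electronic energy at M06-2X/def2-TZVP//B3LYP-D3(BJ)/def2-SVP in the gas phase. And the shift against the level of the geometry? In electronic energy in the gas phase, the change from B3LYP-D3(BJ)/def2-SVP to M06-2X/def2-TZVP//B3LYP-D3(BJ)/def2-SVP raises the barrier, counted from the separated molecules, by 6.5 kcal/mol.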